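`C[B:8](C)[C@@H:9]1[CH:4]=[CH:3][CH:6]=[C:5]1C(F)F>>C[B:8](C)[C@H:4]1[CH:9]=[C:5](C(F)F)[CH:6]=[CH:3]1`

`C[B:8](C)[C@H:9]1[CH:4]=[CH:3][CH:6]=[C:5]1Br>>C[B:8](C)[C@@H:4]1[CH:9]=[C:5](Br)[CH:6]=[CH:3]1`

Read from left to right, both reactions drawn here are of one class: each is a [1,5]-sigmatropic shift of a boryl group around a cyclopentadiene ring.

The one change between the two structures is the group on C5: a difluoromethyl group in the difluoromethyl member, a bromine atom in the bromo member. The rest of the drawing is shared. Each reactant is a five-membered carbon ring, running C9, C4, C3, C6, C5 and back to C9, with double bonds between C4 and C3 and between C6 and C5. C9 is the saturated ring carbon: it carries one hydrogen and a dimethylboryl group, attached through B8. In both members, B8-C4 forms and B8-C9 breaks, so the boron ends up on the ring neighbour of its old carbon. Around the ring, C4-C3 drops to a single bond, C6-C5 drops to a single bond, C9-C5 rises to a double bond and C3-C6 rises to a double bond. Note for later: the changed group sits next to a reacting carbon, on C5, which is bonded to C9 and has no direct bond to C4. Each product is an isomer of its reactant: C4 is now the saturated ring carbon, bearing hydrogen and the dimethylboryl group, and the difluoromethyl group or the bromine atom stays on C5.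

No lower barrier is named where the two lie within 1.0 kcal/mol; each structure is the one optimised in the gas phase, and the solvent model is laid on it by a single point; electronic energy and the level B3LYP-D3(BJ)/def2-SVP hold for every barrier here; either member's barrier starts from the reactant at its lowest located minimum. In the gas phase the barrier is 7.1 kcal/mol for the difluoromethyl member and 4.7 kcal/mol for the bromo member; between the two lies a gap of 2.4 kcal/mol, the bromo member being the lower. For the difluoromethyl member the barrier in a conductor-like polarizable continuum model of acetonitrile is 7.0 kcal/mol, for the bromo member it is 4.8 kcal/mol: the two lie 2.2 kcal/mol apart, and the bromo member has the lower barrier. Between the gas phase and the conductor-like model of acetonitrile the two barriers move by -0.1 kcal/mol (the difluoromethyl member) and +0.1 kcal/mol (the bromo member); with its sign, as the bromo member's barrier less the difluoromethyl member's, the gap reads -2.4 kcal/mol and then -2.2 kcal/mol: a move of 0.2 kcal/mol. Over 71 counted pairs, made of 53 reactions of this class, by size, the median move is 0.1 kcal/mol for a barrier and 0.2 kcal/mol for a gap, and eight gaps of ten move by 0.9 kcal/mol or less; counted over the 45 pairs whose gap is called in the gas phase: the same order in the conductor-like model of acetonitrile in 30, the other order in none, too close to call in 15; the count holds this pair too. When a further pair of the class is taken up, the gap in the conductor-like model of acetonitrile is usually found within 0.9 kcal/mol of the gap in the gas phase; against a gap's 0.2 kcal/mol, a barrier's own median move is 0.1 kcal/mol: no more; what is counted is how the change of medium carries through a pair, not the error of the continuum model. This pair's gap moves by 0.2 kcal/mol, within the 0.9 kcal/mol that eight of ten keep; the pair's order holds: the bromo member has the lower barrier in the gas phase and in the conductor-like model of acetonitrile.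

How often such an estimate holds was counted on some computed cases of the class; for further cases it may hold less often.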